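The starting molecule is `C=[CH:7]/[C:2]([O-])=[N:3]\[NH+:9]=[CH2:6]`. C2 carries three neighbours: a negatively charged oxygen, the nitrogen N3 through a double bond, and C7, the inner carbon of a vinyl group. N3 is joined to N9, which bears a hydrogen and the positive charge and is doubly bonded to the terminal methylene carbon C6. The two formal charges sit at opposite ends of a short chain.

What has to change to reach `C=[CH:7][CH2:6][NH:9][N:3]=[C:2]=O`? In the product the vinyl group is attached to C6. The new bond is C6-C7, which forms, while C7-C2 breaks. The vinyl group therefore leaves C2 and arrives at C6. In the drawn structures C6-N9 drops to a single bond, and both formal charges are gone. C2 is left with two neighbours, N3 and the oxygen, each through a double bond.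

All of this takes place in one step, through one saddle point. How high does that saddle point lie above the starting molecule? Before any energy is quoted, its convention: what follows is electronic energy at B3LYP-D3(BJ)/def2-SVP in the gas phase wherever nothing else is named, with each barrier counted from the minimum at the reactant end of the path.

The geometries of the saddle point and of the two minima belong to that level, and for the migration of the vinyl group the optimised structures yield a barrier in electronic energy above the minimum at the reactant end of the path at B3LYP-D3(BJ)/def2-SVP in the gas phase that comes to 23.7 kcal/mol. Where does the product end of the path lie? The same calculation finds a reaction energy in electronic energy between the minima at the two ends of the path at B3LYP-D3(BJ)/def2-SVP in the gas phase that comes to -19.9 kcal/mol.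

What do other levels say for these same structures? The next level in turn assigns the step a barrier in electronic energy above the minimum at the reactant end of the path at M06-2X/def2-TZVP//B3LYP-D3(BJ)/def2-SVP in the gas phase that comes to 26.4 kcal/mol. Set against the geometry's own level, in electronic energy in the gas phase, the change from B3LYP-D3(BJ)/def2-SVP to M06-2X/def2-TZVP//B3LYP-D3(BJ)/def2-SVP raises the barrier, counted from the minimum at the reactant end of the path, by 2.7 kcal/mol. For the two ends of the path this level has a reaction energy in electronic energy between the minima at the two ends of the path at M06-2X/def2-TZVP//B3LYP-D3(BJ)/def2-SVP in the gas phase that comes to -22.6 kcal/mol.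

What does the third level give? Its single points lead to a barrier in electronic energy above the minimum at the reactant end of the path at ωB97M-V/def2-TZVP//B3LYP-D3(BJ)/def2-SVP in the gas phase that comes to 26.1 kcal/mol. Between the two minima it finds a reaction energy in electronic energy between the minima at the two ends of the path at ωB97M-V/def2-TZVP//B3LYP-D3(BJ)/def2-SVP in the gas phase that comes to -22.3 kcal/mol. As for the distance from the starting level, in electronic energy in the gas phase, the change from B3LYP-D3(BJ)/def2-SVP to ωB97M-V/def2-TZVP//B3LYP-D3(BJ)/def2-SVP raises the barrier, counted from the minimum at the reactant end of the path, by 2.4 kcal/mol.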